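Put yourself in the forecaster's seat. It could see the structures and the list of bonds that change, and it could see no number from the calculation. Here is what it had in front of it: `C1(C=C(N)C(=O)c2nc(ccc21)/[CH:7]=[N:2]/c1ccc(cc1)F)=O.[CH:6](/C)=[CH:3]\[N:1]1CCC[C@H]1[C:8]([OH:10])=O>>[NH:2]([C@H:7]([C@H:6](/[CH:3]=[N+:1]1/CCC[C@H]1[C:8]([O-:10])=O)C)c1nc2c(cc1)C(=O)C=C(C2=O)N)c1ccc(cc1)F`

As drawn, the step is an addition of a proline enamine to an imine.

Read the drawing with me. On the left stand the substrate and the propanal proline enamine. C7 and N2 make up the imine double bond, and N2 carries the fluorophenyl ring. C6 and C3 are the double bond of the enamine, and N1 sits in a five-membered ring. The acid group holds C8 and O10, with H10 on O10. What has to change? C7-C6 forms, N2-H10 forms and H10-O10 breaks. C3-C6 falls to a single bond, N1-C3 rises to a double bond and C7-N2 becomes a single bond. In the product, N1 carries a positive charge and O10 a negative one.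

How high would you put the barrier? The forecaster reasoned that the electron-poor ring system on C7 would strongly activate the imine. It expected the enamine to be a good donor and the acid to give electrophilic assistance. Both should keep the barrier down. The forecaster argued that the gas phase would offer no stabilisation for the charge separation that develops. It reasoned that ion pairing inside a compact cyclic arrangement should offset much of that penalty.

And the proton? The forecaster reasoned that attack of C6 on C7 would make N2 much more basic. It expected N1 to become cationic and to favour a carboxylate close by. It pictured H10-O10 stretched beyond a normal hydroxyl length and N2-H10 short, with the proton slightly past the midpoint and nearer N2.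

Now for the calculation.

The energies and structures stem from a neural network potential, OrbMol v2. For everything below, the zero is the partners' complex, with gas-phase electronic energy.

What does the step cost? The computation shows a 15.5 kcal/mol barrier. The blind guess of 11.0 kcal/mol for the barrier turned out 4.5 kcal/mol too low. Next comes a -5.9 kcal/mol reaction energy, between the path's two minima. One conformer and arrangement of the partners was followed, and a lower one is not ruled out.

Turn to the bonds. As for the measure we use, GFN2-xTB supplied the Wiberg bond orders. The new carbon-carbon bond shows C7-C6 at 2.41 Å in the transition structure and a bond order of 0.22 for C7-C6, against C7-C6 at 1.58 Å at the path's end. The enamine's own bonds carry a bond order of 1.50 for C3-C6 at the saddle and a bond order of 1.33 for N1-C3. The imine bond and the carbon-oxygen bond of the acid group carry a bond order of 1.43 for C7-N2 and a bond order of 1.41 for O10-C8.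

Where does that leave H10? Take its bond to oxygen, with H10-O10 at 0.97 Å in the path's first minimum. The same bond carries a bond order of 0.11 for H10-O10 at the saddle with an H10-O10 length of 1.59 Å at the transition state. The guess of 1.30 Å for H10-O10 ended up 0.29 Å too short.

Nitrogen's side comes next, with N2-H10 at 1.02 Å at the end of the path. Set beside that are a bond order of 0.77 for N2-H10 at the saddle point and N2-H10 at 1.06 Å at the saddle. The guess of 1.20 Å for N2-H10 proved 0.14 Å too long. The potential was fitted to ωB97M-V in def2-TZVPD. A shift fitted to DFT on similar steps lowered the energy of the saddle point by three tenths of a kcal/mol. Zero-point energy is not part of the electronic energies, and a hydrogen moves in this step.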